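`COC(=O)C[C:1]#[N+:6][S-:7].CC(C)(C)[C:8]#[CH:9]`

A methylene group linking to a methyl ester sits on C1, which is triply bonded to N6, and N6 carries S7, while the tert-butyl group sits on C8 of the alkyne and C9 bears a hydrogen: `COC(=O)C[C:1]#[N+:6][S-:7].CC(C)(C)[C:8]#[CH:9]>>COC(=O)C[c:1]1[n:6][s:7][cH:9][c:8]1C(C)(C)C`. N6 carries a formal positive charge and S7 a formal negative charge. The step drawn here, read from left to right, is a 1,3-dipolar cycloaddition of a nitrile sulfide to an alkyne. C1-C8 and S7-C9 are the new bonds. The product holds a ring of five atoms.

The forecaster reasoned that a nitrile sulfide was a weakly stabilised dipole of high energy. It expected a small gap between the frontier orbitals of the dipole and those of even an unactivated alkyne. The forecaster judged the ester to be insulated by the methylene and the tert-butyl group to be only weakly electron-releasing. The forecaster thought that the tert-butyl group beside C1 would raise the barrier somewhat. It expected the intrinsic reactivity of the dipole to keep that penalty in check. For the reaction energy the forecaster reasoned that two pi bonds would give way to two sigma bonds and an aromatic ring. It expected a strongly exothermic step from so poorly stabilised a dipole.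

Energies are given in electronic energy at ωB97M-V/def2-TZVP//B3LYP-D3(BJ)/def2-SVP in the gas phase, unless something else is named, and a barrier is counted from the separated molecules. The saddle point of this step stands at a barrier in electronic energy above the separated molecules at ωB97M-V/def2-TZVP//B3LYP-D3(BJ)/def2-SVP in the gas phase that comes to 14.8 kcal/mol. As to the height of the climb, the blind forecast of 16.0 kcal/mol for the barrier in electronic energy above the separated molecules at ωB97M-V/def2-TZVP//B3LYP-D3(BJ)/def2-SVP in the gas phase was 1.2 kcal/mol too high, which counts as a hit.

That figure is only the first of several for the same saddle point. The sequence of energy kinds continues with a barrier in electronic energy with zero-point energy above the separated molecules at ωB97M-V/def2-TZVP//B3LYP-D3(BJ)/def2-SVP in the gas phase that comes to 15.7 kcal/mol. Next comes a barrier in enthalpy above the separated molecules at ωB97M-V/def2-TZVP//B3LYP-D3(BJ)/def2-SVP in the gas phase that comes to 15.3 kcal/mol.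

The free energy of activation is the difference in Gibbs free energy between the transition state and the chosen starting point, the quantity that enters the rate of a step at a given temperature. Its first form here is a barrier in free energy (harmonic, 1 atm) above the separated molecules at ωB97M-V/def2-TZVP//B3LYP-D3(BJ)/def2-SVP in the gas phase that comes to 28.5 kcal/mol. The treatment of the low modes then yields a barrier in free energy (low modes after Grimme, 1 atm) above the separated molecules at ωB97M-V/def2-TZVP//B3LYP-D3(BJ)/def2-SVP in the gas phase that comes to 29.1 kcal/mol. A change of standard state gives a barrier in free energy (harmonic, 1 M) above the separated molecules at ωB97M-V/def2-TZVP//B3LYP-D3(BJ)/def2-SVP in the gas phase that comes to 26.6 kcal/mol. The same change applied with the low modes gives a barrier in free energy (low modes after Grimme, 1 M) above the separated molecules at ωB97M-V/def2-TZVP//B3LYP-D3(BJ)/def2-SVP in the gas phase that comes to 27.2 kcal/mol.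

For a different start of the count the calculation finds a barrier in electronic energy above the complex of the two partners at ωB97M-V/def2-TZVP//B3LYP-D3(BJ)/def2-SVP in the gas phase that comes to 23.1 kcal/mol. On the free-energy side the same zero yields a barrier in free energy (low modes after Grimme, 1 M) above the complex of the two partners at ωB97M-V/def2-TZVP//B3LYP-D3(BJ)/def2-SVP in the gas phase that comes to 23.6 kcal/mol. Counted from the complex of the two partners the barrier in electronic energy at B3LYP-D3(BJ)/def2-SVP in the gas phase is 10.9 kcal/mol higher than counted from the separated molecules. Keep basis-set superposition in mind: with a double-zeta basis, partners that sit close use each other's basis functions, so the complex and the saddle point both come out a few kcal/mol too low relative to the separated molecules.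

What remains is where the step leads. The step closes with a reaction energy of -86.1 kcal/mol in electronic energy between the separate, relaxed molecules of the two sides at ωB97M-V/def2-TZVP//B3LYP-D3(BJ)/def2-SVP in the gas phase. The path itself spans a reaction energy of -77.7 kcal/mol in electronic energy between the minima at the two ends of the path at ωB97M-V/def2-TZVP//B3LYP-D3(BJ)/def2-SVP in the gas phase. The geometry level assigns it a reaction energy of -69.8 kcal/mol in electronic energy between the minima at the two ends of the path at B3LYP-D3(BJ)/def2-SVP in the gas phase. The blind forecast of -65.0 kcal/mol for the reaction energy in electronic energy between the separate, relaxed molecules of the two sides at ωB97M-V/def2-TZVP//B3LYP-D3(BJ)/def2-SVP in the gas phase was 21.1 kcal/mol too high.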